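A: Here are the structures: `c1c(Cl)ccc(CSc2c(cccc2)[C:6](n2ccnc2)=[CH2:4])c1.[CH2:3][N:1](C)C>>c1c(c([C:6](n2ccnc2)[CH2:4][CH2:3][N:1](C)C)ccc1)SCc1ccc(cc1)Cl`. The forecaster's first thought was that the dimethylaminomethyl radical should be strongly nucleophilic, since the nitrogen lone pair should donate into the singly occupied orbital on C3.

B: What class of step is this?

A: The drawing shows an attack of a carbon radical on the methylene carbon of a vinyl arene.

B: And as drawn?

A: C4 is the methylene carbon of the alkene, and C6 carries the aryl ring and the imidazole ring. C4-C3 forms, and C4-C6 becomes single.

B: Where did it place the radical afterwards?

A: It expected attack at C4 to leave the new radical on C6, with both rings to stabilise it. Terminal attack should meet little hindrance. The forecaster reasoned that the new sigma bond should make the step clearly exothermic, but that the amino stabilisation lost at C3 should keep the driving force moderate. That should mean an early transition state with a long C4-C3 bond.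

B: Do the rings help the barrier or hurt it?

A: Both, to the forecaster. It expected the ortho sulfanyl group to twist the aryl ring. That should cost the developing radical some delocalisation and raise the barrier slightly. The forecaster reasoned that the imidazole nitrogen should make the alkene more electrophilic, which would suit a nucleophilic radical and lower the barrier.

B: Anything else in that barrier?

A: The forecaster reasoned that the contacts holding the partners together should be partly given up on approach. That should add a little to the barrier.

B: What does the calculation say?

A: Turning to it, barriers start from the partners' complex, in gas-phase electronic energy. Both energies and geometries were computed with OrbMol v2, which is a neural network potential.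

B: How high is the step?

A: The calculation shows a barrier of 6.8 kcal/mol. The blind guess of 7.0 kcal/mol for the barrier ended up 0.2 kcal/mol too high. The start is one located arrangement of the partners, in one conformer, which need not be the lowest.

B: And the energy of the step overall?

A: Next comes a -20.2 kcal/mol reaction energy between the two end minima.

B: What of the alkene bond?

A: The three structures show C4-C6 measuring 1.33 Å at the path's reactant end, C4-C6 at 1.36 Å at the transition state and C4-C6 at 1.49 Å in the path's last minimum.

B: And the bond from the nitrogen to the radical carbon?

A: Here they show N1-C3 at 1.38 Å in the path's first minimum, N1-C3 at 1.38 Å at the saddle point and N1-C3 at 1.45 Å at the path's product end.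

B: Now the new bond.

A: The product has a C4-C3 length of 1.56 Å at the product end. The saddle point shows C4-C3 of length 2.30 Å at the saddle. The forecast of 2.31 Å for C4-C3 came out 0.01 Å too long. The potential stands in for ωB97M-V with def2-TZVPD.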